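Which bonds change when this five-membered ring gives off dihydrogen, and what sits at the atoms involved?

Start with the groups on and next to the reacting atoms, in the step as drawn: `C[Si](C)(C)O[C:4]1=[CH:8][CH2:6]O[CH2:3]1>>C[Si](C)(C)O[c:4]1[cH:8][cH:6]o[cH:3]1.[H][H]`. As drawn, from left to right, this step is a loss of dihydrogen from a five-membered ring (a 1,4-elimination across the ring).

The reactant, `C[Si](C)(C)O[C:4]1=[CH:8][CH2:6]O[CH2:3]1`, is a neutral molecule with a ring of five atoms: the ring oxygen and four carbons. Walk around the ring from that oxygen and you meet C3, C4, C8 and C6, and then the oxygen again. The two carbons that lose hydrogen are C3 and C6, and each is bonded directly to the ring oxygen. Each of them carries two hydrogens as drawn. H3 on C3 and H6 on C6 are the ones that leave, and the other hydrogen on each carbon stays in place.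

Between these two carbons lie C4 and C8, joined by the one double bond of the ring. C4 stands next to C3 and carries the trimethylsilyloxy group: an oxygen on the ring carbon, then a silicon with three methyl groups. C8 stands next to C6 and carries one hydrogen.

Now the bonds. C3-H3 breaks and H6-C6 breaks. H6-H3 forms, and this new bond is the second product, `[H][H]`. Three ring bonds change their order in the same step: C6-C8 rises to a double bond, C4-C3 rises to a double bond, and C8-C4 drops to a single bond. The two bonds from the ring oxygen to its carbons are single on both sides of the arrow.

The other product, `C[Si](C)(C)O[c:4]1[cH:8][cH:6]o[cH:3]1`, is a furan ring with the trimethylsilyloxy group on C4 and one hydrogen on each of C3 and C6.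

In this class one molecule passes through the saddle point; level, geometries and harmonic frequencies: B3LYP-D3(BJ)/def2-SVP, gas phase; both barriers count from the reactant at its lowest located minimum. Vibrations keep half a quantum each even at absolute zero: the zero-point energy; its change on the way to the saddle point goes into the barrier. A correction of -4.5 kcal/mol leads from 52.8 kcal/mol in electronic energy to 48.3 kcal/mol with zero-point energy. Four in five of 159 counted reactions of the class show a correction from -5.1 kcal/mol to -4.5 kcal/mol, median -4.6 kcal/mol. A margin of 0.5 kcal/mol around the electronic barrier less 4.6 kcal/mol took in at least four in five of these reactions: keep it for a further reaction. Here: 48.2 kcal/mol with the median correction, 48.3 kcal/mol by the calculation: 0.1 kcal/mol apart, inside the margin.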